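Notes to self on the rearrangement of `C/C=C/COc1ccc([N+](=O)[O-])cc1`, with labels `C/[CH:1]=[CH:3]/[CH2:6][O:8][c:11]1[cH:4][cH:9][c:7]([N+](=O)[O-])[cH:5][cH:13]1`.

Start with who sits where. O8 links the ring carbon C11 to the methylene C6. C6 is attached to C3, and C3 is double-bonded to C1, which carries a methyl group. On the six-membered ring, C4 and C13 are the two positions next to C11. C9 and C5 come after them, and C7, opposite C11, bears the nitro group. The reacting atoms C4, C11, O8, C6, C3 and C1 make a chain of six, and the nitro group is attached outside that chain.

The product is `[CH2:6]=[CH:3][C@H:1](C)[C@H:4]1[CH:9]=[C:7]([N+](=O)[O-])[CH:5]=[CH:13][C:11]1=[O:8]`. Comparing the drawings: C4-C1 forms, and O8-C6 breaks. C11-O8 rises to a double bond, giving a ketone. C6-C3 rises to a double bond, giving a terminal vinyl group. C3-C1 drops to a single bond. C4 ends up with four single bonds and one hydrogen, so the ring is now a cyclohexadienone, and C4 and C1 are both stereocentres. In the calculation the six chain atoms close a ring at the transition state, of chair shape, while bonds of the carbocycle outside that ring change as well.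

Questions to carry along the path. How far apart are C4 and C1 when the oxygen has let go of C6? Do the two bonds change at once or one after the other? Where on the path does the saddle point sit, and how high is it?

Conventions, once: the level is B3LYP-D3(BJ)/def2-SVP in the gas phase and the energies are given in electronic energy, unless something else is named; a barrier is counted from the minimum at the reactant end of the path; the bond orders are of Wiberg's kind, in the IAO basis and the charges are IAO charges.

Walking from the reactant end, the thing to look at in the middle of the stretch is the pair of contacts at the two ends of the allyl unit, C1 toward C4 and C6 away from O8: at 50% of the stretch of the path in which the bonds change the electronic energy at B3LYP-D3(BJ)/def2-SVP in the gas phase is 34.1 kcal/mol above the minimum at the reactant end of the path, with C4-C1 at 2.33 Å (bond order 0.27), O8-C6 at 2.18 Å (0.28).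

As for the saddle point, the transition state lies at 58% of the stretch of the path in which the bonds change. The climb up to it comes out as a barrier in electronic energy above the minimum at the reactant end of the path at B3LYP-D3(BJ)/def2-SVP in the gas phase that comes to 34.5 kcal/mol. A single-point energy on the same geometries yields a barrier in electronic energy above the minimum at the reactant end of the path at ωB97M-V/def2-TZVP//B3LYP-D3(BJ)/def2-SVP in the gas phase that comes to 40.5 kcal/mol.

Next stop is close to the product end. Look there at the carbon-carbon contact and at what remains between O8 and C6: at 98% of the stretch of the path in which the bonds change the electronic energy at B3LYP-D3(BJ)/def2-SVP in the gas phase is 23.8 kcal/mol above the minimum at the reactant end of the path, with C4-C1 at 1.68 Å (bond order 0.83), O8-C6 at 2.58 Å (0.03).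

That leaves the question of sequence, which has its own measure. O8-C6 reaches half of its change at 35% of the stretch of the path in which the bonds change, and C4-C1 reaches half of its change at 66% of that stretch. For the sequence as a whole, along the path C4-C1 lags behind O8-C6.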